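Bonds to make in `F[C:4]([CH:2]=[C:1]=[O:6])=[O:10].CO[C:7]#[CH:5]>>CO[c:7]1[o:10][c:4](F)[cH:2][c:1](=[O:6])[cH:5]1`: O10-C7 and C1-C5. Bonds to break: none. As drawn, from left to right, this step is a [4+2] cycloaddition of an alpha-oxoketene with an alkyne to a 4H-pyran-4-one.

On the left, `[O:6]=[C:1]=[CH:2][C:4](=[O:10])F` is a ketene with an acyl fluoride on its chain. C1 is the ketene carbon, double-bonded to O6 on one side and to C2 on the other. C2 carries one hydrogen and a single bond to C4, and C4 carries the fluorine and a double bond to O10. The partner, `[CH:5]#[C:7]OC`, is methoxyacetylene: C7 and C5 share the triple bond, with the methoxy group on C7 and a hydrogen on C5.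

On the right, `CO[c:7]1[cH:5][c:1](=[O:6])[cH:2][c:4](F)[o:10]1` is a six-membered ring of five carbons and one oxygen, O10, which is now bonded to both C4 and C7. The new bond O10-C7 ties the acyl oxygen to the methoxy-bearing carbon, and the new bond C1-C5 ties the ketene carbon to the hydrogen-bearing alkyne carbon. O10-C4 drops to a single bond, C4-C2 rises to a double bond, and C2-C1 drops to a single bond. C7-C5 is drawn triple on the left and double on the right.

The energies are electronic, in the gas phase; the geometries come from B3LYP-D3(BJ)/def2-SVP and stay the same at both levels; a reaction energy is the difference between the separate, relaxed molecules of the two sides. At B3LYP-D3(BJ)/def2-SVP this step's reaction energy is -60.9 kcal/mol; at B3LYP-D3(BJ)/def2-TZVP it is -53.8 kcal/mol; the shift is +7.1 kcal/mol. Among the 277 steps counted for this class, the median shift is +7.7 kcal/mol and eight of ten fall between +7.0 kcal/mol and +8.8 kcal/mol; this step is among those counted and lies inside that span. Given a further step of the class, the reaction energy at B3LYP-D3(BJ)/def2-TZVP is estimated as the one at B3LYP-D3(BJ)/def2-SVP plus 7.7 kcal/mol, give or take 1.1 kcal/mol, as far as that span reaches from the median; the margin tells how well the one level can stand in for the other in this class, not how accurate either is. On this step: -60.9 kcal/mol plus 7.7 kcal/mol gives -53.2 kcal/mol; the value computed at B3LYP-D3(BJ)/def2-TZVP is -53.8 kcal/mol, 0.6 kcal/mol away, inside the margin.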